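Groups first. In `C[N-:5][N+:9]#[C:2]C(F)(F)F` a methyl group sits on N5, which carries the formal negative charge; N9, next to it, carries the formal positive charge; and C2, triple-bonded to N9, bears a trifluoromethyl group. In `Clc1ccc(C[C:4]#[CH:6])cc1` the triple bond runs between C4 and C6: C4 bears a methylene group leading to a benzene ring with chlorine para to that methylene, and C6 is the terminal carbon, with one hydrogen. The whole step as drawn: `C[N-:5][N+:9]#[C:2]C(F)(F)F.Clc1ccc(C[C:4]#[CH:6])cc1>>C[n:5]1[n:9][c:2](C(F)(F)F)[c:4](Cc2ccc(Cl)cc2)[cH:6]1`.

The step drawn here, read from left to right, is a 1,3-dipolar cycloaddition of a nitrile imine to an alkyne.

Note to self: the pairing is the thing to read off carefully. The reacting ends of the first molecule are N5 and C2, with N9 between them. C2, the carbon with the trifluoromethyl group, bonds to C4, the alkyne carbon with the methylene group: C2-C4 forms. N5, the nitrogen with the methyl group, bonds to C6, the alkyne carbon with the hydrogen: N5-C6 forms. At the saddle point the reacting atoms form a ring of five atoms. The product `C[n:5]1[n:9][c:2](C(F)(F)F)[c:4](Cc2ccc(Cl)cc2)[cH:6]1` is a pyrazole, drawn as a neutral molecule with a five-membered ring. C2-N9 and C4-C6, triple bonds in the reactants, are bonds of that ring. The trifluoromethyl group and the methylene group stand on neighbouring ring carbons, and C6 lies between C4 and N5.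

The barriers told here are electronic energies, all at B3LYP-D3(BJ)/def2-SVP; every barrier is taken from the separated molecules; the structures are the gas-phase ones throughout, and a solvent model is laid on them in single-point calculations. For this step the calculation gives a barrier of 2.2 kcal/mol in the gas phase and of 4.4 kcal/mol in a conductor-like polarizable continuum model of acetonitrile, and the shift is +2.2 kcal/mol. With 341 steps of this class counted, the shift of the barrier has +2.1 kcal/mol as its median and +1.3 kcal/mol to +3.1 kcal/mol as the span of eight in ten; this step, itself counted, lies within that span. With a further step of the class in view, add 2.1 kcal/mol to the value in the gas phase, and the result estimates that step's barrier in the conductor-like model of acetonitrile; the margin that goes with the estimate is 1.0 kcal/mol, the farthest that the span runs from its median; that margin is on the change of medium alone. This step's barrier by the rule is 2.2 kcal/mol plus 2.1 kcal/mol, which is 4.3 kcal/mol; the barrier computed in the conductor-like model of acetonitrile is 4.4 kcal/mol, so that 0.1 kcal/mol lies between the two, inside the margin; had nothing been added, 2.2 kcal/mol would lie between the two.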